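I start with what the forecaster had in front of it. It could see the structures, the bonds that change, the level and the medium. It could see no number of the calculation. So I begin with the drawing: `O=[C:5]1[CH2:8][C:2](c2ccco2)=[CH:6][C@H:3](c2ccccc2)[O:4]1>>O=[C:5]=[O:4].c1ccc(/[CH:3]=[CH:6]\[C:2](c2ccco2)=[CH2:8])cc1`.

The step drawn here, read from left to right, is a retro-hetero-Diels-Alder loss of carbon dioxide from a 3,6-dihydro-2-pyranone to a diene.

I read the atoms around the ring. The drawn ring has six atoms. C5 is the carbonyl carbon, joined to O4 and to the methylene carbon C8. C8 is bonded to C2, and C2 bears the furyl ring. C2 is double-bonded to C6, and C6 is joined to C3. C3 bears the phenyl ring and closes the ring through O4.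

Now I list the changes. Two bonds break: C8-C5 and C3-O4. C8-C2 rises to a double bond, and so does C6-C3. C2-C6 drops to a single bond. O4-C5 rises to a double bond. C5 leaves with its two oxygens as carbon dioxide. C3, C6, C2 and C8 stay behind as the diene chain.

What would a reader of these structures alone make of that? The forecaster reasoned that a strong carbon-oxygen single bond and a carbon-carbon single bond would both have to stretch in one event. It thought this would be costly. It expected the phenyl on C3 to help by delocalizing partial radical or cationic character on a benzylic carbon. It expected the furyl on C2 to conjugate with the emerging diene. These two groups should bring the barrier below that of an unsubstituted ring. The forecaster reasoned that C8-C5 would have less help, since it would break at a plain methylene next to the carbonyl. It expected C3-O4 to be clearly the longer of the two at the transition state. It expected both bonds to be stretched to an intermediate degree and the diene to be partly formed. The transition state should therefore sit between reactant and product. The forecaster concluded with one figure for the barrier and one distance for each breaking bond.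

That closes the reasoning from the structures. Now I open the calculation, and the saddle point is my target. The optimised structure has a single imaginary frequency of 362i cm-1. I look into that mode. C8-C5 makes up 46% of the stretching of the two breaking bonds in the imaginary mode. C3-O4 makes up 54% of the stretching of the two breaking bonds in the imaginary mode.

Next come the distances, one bond at a time. I begin with the carbon-carbon bond. The path opens with a C8-C5 distance of 1.52 Å at the reactant end of the path. At the saddle point I read a C8-C5 distance of 1.72 Å at the transition state. The forecast of 2.05 Å for C8-C5 came out 0.33 Å too long.

I move to the carbon-oxygen bond. The path opens with a C3-O4 distance of 1.45 Å at the reactant end of the path. The saddle point then has a C3-O4 distance of 2.35 Å at the transition state. The forecast of 2.25 Å for C3-O4 came out 0.10 Å too short, which counts as a hit.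

Distances are one scale. I want a second one. Charges are IAO charges and bond orders are Wiberg bond orders in the IAO basis, at B3LYP-D3(BJ)/def2-SVP. The bond order of C8-C5 at the transition state, 0.67, is larger than that of C3-O4, 0.18. For C8-C2 and C6-C3 I read a bond order of 1.20 for C8-C2 at the transition state and a bond order of 1.48 for C6-C3. O4-C5 and C2-C6 have a bond order of 1.51 for O4-C5 and a bond order of 1.34 for C2-C6.

I return to the two breaking bonds. C8-C5 stands at 30% of its change in bond order. C3-O4 stands at 80% of its change in bond order. The two breaking bonds have made 55% of their change in bond order on average. The blind forecast that the transition state would be central holds: the saddle point is central.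

Now the sequence. Along the path the bonds change in one stage, and along the path C8-C5 lags behind C3-O4.

One atom remains to check. O4 carries -0.34 e on O4 at the reactant end of the path, and then -0.48 e on O4 at the transition state.

Energy is the last question. The level is ωB97M-V/def2-TZVP//B3LYP-D3(BJ)/def2-SVP in the gas phase and the energies are given in electronic energy with zero-point energy, unless something else is named; a barrier is counted from the minimum at the reactant end of the path. I take the two ends of the path for a start. They differ by a reaction energy of 0.9 kcal/mol in electronic energy with zero-point energy between the minima at the two ends of the path at ωB97M-V/def2-TZVP//B3LYP-D3(BJ)/def2-SVP in the gas phase.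

Then I put a medium around the molecule. Going from the gas phase to the SMD (solvation model based on density) continuum model of toluene at B3LYP-D3(BJ)/def2-SVP, in electronic energy, lowers the barrier, counted from the reactant at its lowest located minimum, by 1.3 kcal/mol. Going from the gas phase to the SMD (solvation model based on density) continuum model of acetonitrile at B3LYP-D3(BJ)/def2-SVP, in electronic energy, lowers the barrier, counted from the reactant at its lowest located minimum, by 3.2 kcal/mol.

Now I commit to the height of the climb itself. With the saddle point and the minima on both sides kept as optimised at B3LYP-D3(BJ)/def2-SVP, the barrier in electronic energy with zero-point energy above the minimum at the reactant end of the path in the gas phase comes to 32.1 kcal/mol at B3LYP-D3(BJ)/def2-SVP, 28.6 kcal/mol at B3LYP-D3(BJ)/def2-TZVP, 36.9 kcal/mol at ωB97X-D/6-311+G(d,p), 38.2 kcal/mol at ωB97X-D/def2-TZVP and 40.5 kcal/mol at ωB97M-V/def2-TZVP. The blind forecast of 35.0 kcal/mol for the barrier in electronic energy with zero-point energy above the minimum at the reactant end of the path at ωB97M-V/def2-TZVP//B3LYP-D3(BJ)/def2-SVP in the gas phase came out 5.5 kcal/mol too low.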